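`CC(C)=[S:3].FC(F)(F)[C:2](=[O:7])[O:6][OH:4]`

Notes to self on the thione and peracid step. Reading the drawing first: S3 is the thiocarbonyl sulfur, double-bonded to a carbon that carries two methyl groups. On the other partner, O4 is the outer peroxide oxygen and carries H4, and O6 links it to C2. That carbon also bears the carbonyl oxygen O7 and a trifluoromethyl group. Drawn out, the step is `CC(C)=[S:3].FC(F)(F)[C:2](=[O:7])[O:6][OH:4]>>CC(C)=[S:3]=[O:4].FC(F)(F)[C:2]([OH:7])=[O:6]`. As drawn, from left to right, this step is an oxidation of a thiocarbonyl compound at sulfur to a sulfine (a thiocarbonyl oxide) by a peracid. S3-O4 and H4-O7 form, and O4-H4 and O4-O6 break. At C2, O6-C2 rises to a double bond and C2-O7 drops to a single bond.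

The forecaster pictured a single move in which S3 would attack O4, H4 would cross to O7 and the weak peroxide bond would break. The forecaster reasoned that S3 would be a soft nucleophile with a high-lying lone pair, and that the two methyl groups would raise that pair further. It reasoned that the trifluoromethyl group would make O4 strongly electrophilic and the departing fragment very stable. The forecaster expected a low barrier from these effects. For the overall energy, the forecaster reasoned that a strong sulfur-oxygen bond would replace a weak oxygen-oxygen bond, and that the acid would bring strong carbonyl and hydroxyl bonds. It expected a strongly downhill step.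

Time to pin down the saddle point. The level is ωB97M-V/def2-TZVP//B3LYP-D3(BJ)/def2-SVP in the gas phase, the energies are given in electronic energy and a barrier is counted from the separated molecules, unless something else is named. The calculation gives a 9.8 kcal/mol barrier at ωB97M-V/def2-TZVP//B3LYP-D3(BJ)/def2-SVP in the gas phase, in electronic energy, above the separated molecules. The blind forecast of 8.0 kcal/mol for the barrier in electronic energy above the separated molecules at ωB97M-V/def2-TZVP//B3LYP-D3(BJ)/def2-SVP in the gas phase was 1.8 kcal/mol too low, which counts as a hit.

Now through the kinds of energy. Zero-point energy brings a 9.5 kcal/mol barrier at ωB97M-V/def2-TZVP//B3LYP-D3(BJ)/def2-SVP in the gas phase, in electronic energy with zero-point energy, above the separated molecules. Enthalpy comes next, with a 9.7 kcal/mol barrier at ωB97M-V/def2-TZVP//B3LYP-D3(BJ)/def2-SVP in the gas phase, in enthalpy, above the separated molecules. Free energy then shows a 19.7 kcal/mol barrier at ωB97M-V/def2-TZVP//B3LYP-D3(BJ)/def2-SVP in the gas phase, in free energy (harmonic, 1 atm), above the separated molecules. Treating the low modes after Grimme leaves a 21.4 kcal/mol barrier at ωB97M-V/def2-TZVP//B3LYP-D3(BJ)/def2-SVP in the gas phase, in free energy (low modes after Grimme, 1 atm), above the separated molecules. The standard state of a dissolved species is the reference concentration at which its free energy is quoted. On the molar reference the harmonic treatment has a 17.8 kcal/mol barrier at ωB97M-V/def2-TZVP//B3LYP-D3(BJ)/def2-SVP in the gas phase, in free energy (harmonic, 1 M), above the separated molecules. The low modes after Grimme on that reference give a 19.5 kcal/mol barrier at ωB97M-V/def2-TZVP//B3LYP-D3(BJ)/def2-SVP in the gas phase, in free energy (low modes after Grimme, 1 M), above the separated molecules.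

Next, the zero. Moving it, the calculation has an 18.0 kcal/mol barrier at ωB97M-V/def2-TZVP//B3LYP-D3(BJ)/def2-SVP in the gas phase, in electronic energy, above the complex of the two partners. The free energy on that zero comes to a 17.8 kcal/mol barrier at ωB97M-V/def2-TZVP//B3LYP-D3(BJ)/def2-SVP in the gas phase, in free energy (harmonic, 1 atm), above the complex of the two partners. Counted from the complex of the two partners the barrier in electronic energy at B3LYP-D3(BJ)/def2-SVP in the gas phase is 12.7 kcal/mol higher than counted from the separated molecules. Keep basis-set superposition in mind: with a double-zeta basis, partners that sit close use each other's basis functions, so the complex and the saddle point both come out a few kcal/mol too low relative to the separated molecules.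

Last, where the step leads. The path ends with a -60.9 kcal/mol reaction energy at ωB97M-V/def2-TZVP//B3LYP-D3(BJ)/def2-SVP in the gas phase, in electronic energy, between the minima at the two ends of the path. The geometry level has a -50.9 kcal/mol reaction energy at B3LYP-D3(BJ)/def2-SVP in the gas phase, in electronic energy, between the minima at the two ends of the path. The relaxed molecules show a -53.9 kcal/mol reaction energy at ωB97M-V/def2-TZVP//B3LYP-D3(BJ)/def2-SVP in the gas phase, in electronic energy, between the separate, relaxed molecules of the two sides. The blind forecast of -45.0 kcal/mol for the reaction energy in electronic energy between the separate, relaxed molecules of the two sides at ωB97M-V/def2-TZVP//B3LYP-D3(BJ)/def2-SVP in the gas phase was 8.9 kcal/mol too high.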